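Every bond and every substituent stays in place on both sides of this step, and start and end share one drawing: `[Cl:1][c:5]1cc(Cl)c[cH:2][c:8]1-[c:4]1[n:3]c(F)c(n[c:9]1[CH2:7]C)NC(CC)CC`. The core is a six-membered aromatic ring with two nitrogens, N3 and an unlabelled one, set opposite each other. N3 lies between C4 and a carbon bearing fluorine. The next ring carbon holds an amino nitrogen, which bears a pentyl group through its middle carbon. C9 holds an ethyl group, and H7 belongs to the methylene carbon of that group. C4 holds a benzene ring through the single bond C4-C8, the one moving part of the molecule. This benzene ring carries Cl1 on C5 and a second chlorine on the carbon opposite C8. The motion is a turn around the bond linking two aromatic rings, through the flat form. Next to the axis, C5 bears a chlorine, C2 bears a hydrogen, C9 bears a methylene carbon and N3 is bare. Behind both geometries and energies stands OrbMol v2 (a neural network potential). The drawing leaves several matters open. Which ring edge meets which as the rings pass? How far does the twist travel, and how tight do the contacts become? Does the axis itself respond? What does the passage cost, and does either end lie lower? The order of the edges comes first. At the transition state C9 faces C2 and N3 faces C5. The passage with C9 facing C5 was not computed. The twist of one ring against the other moves from about 80° through 2° in the transition structure to about 70°. At the transition state the dihedral angle C9-C4-C8-C5 comes to -178°. The contacts come as a pair, one on each edge of the axis. At the saddle point, where C9 meets C2, H7···H2 is down to 1.77 Å. At the saddle point, where N3 meets C5, N3···Cl1 is down to 2.80 Å. The potential was built to copy ωB97M-V with def2-TZVPD. The geometry at the axis comes next. C4-C8 measures 1.50 Å in the transition structure, against 1.49 Å in the form it leaves and 1.49 Å in the form it reaches. The angle C4-C8-C2 reads 121° in the transition structure, against 121° in the form it leaves and 120° in the form it reaches. Gas-phase electronic energy is meant, measured from the starting minimum, save where noted. The passage requires a climb of 13.2 kcal/mol in electronic energy to the saddle point and a barrier of 14.8 kcal/mol in free energy at 298 K, low modes after Grimme. The barrier is that of one starting conformer. The two ends remain to be compared. The end minus the start is 0.2 kcal/mol in electronic energy, too little to call one the lower. In free energy at 298 K the end lies at 0.3 kcal/mol against the start.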